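To the forecaster, the step `C[C:4](N(N)C[N:8]=[CH2:3])([NH2:6])[NH2:9]>>[H]/[N:9]=[C:4](\C)N(N)C[N:8]([CH3:3])[NH2:6]` looked like a group transfer across an imine. The drawn structures give the frame. C4 carries a methyl group, the two amino nitrogens N6 and N9, and a further nitrogen that bears its own amino group. A methylene links that further nitrogen to N8, and N8 is joined by a double bond to the terminal carbon C3. C3-H9 and N8-N6 form, N9-H9 and C4-N6 break, C3-N8 drops to a single bond and C4-N9 rises to a double bond. The atoms N9, H9, C3, N8, N6 and C4 make up a ring of six atoms in the transition state.

The forecaster pictured this ring as the geometry that a transfer of this kind would prefer. It reasoned that the tether through the methylene would let the ring close. The forecaster judged the electronic side of the step to be awkward. It argued that a nitrogen-nitrogen bond would be a poor exchange for the carbon-nitrogen bond given up. It also reasoned that the hydrogen would be going to the less electronegative imine carbon, and that this would run opposite to a normal polar addition. The conjugation of the new amidine was thought to be the gain on the other side. The forecaster concluded that the two ends of the path would lie close in energy, and that the transition state should therefore stand near the middle of the path. Four bonds reorganising in concert with poor orbital matching should set the price, the forecaster reasoned. It expected a barrier in the range of a thermal pericyclic transfer with an unfavourable heteroatom partner. The hydrogen was expected to be partway across at the saddle point. The nitrogen-nitrogen bond was expected to form later and to stay long and soft.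

The calculation locates a transition state with a single imaginary frequency of 1202i cm-1. Of the stretching of the four forming and breaking bonds in the imaginary mode, N9-H9 makes up 54%; of the stretching of the four forming and breaking bonds in the imaginary mode, C3-H9 makes up 43%. For the bonds between heavy atoms, of the stretching of the four forming and breaking bonds in the imaginary mode, N8-N6 makes up 2%, and of the stretching of the four forming and breaking bonds in the imaginary mode, C4-N6 makes up 1%.

The hydrogen in transit is the natural place to begin with the geometry. Its old bond to nitrogen appears with an N9-H9 distance of 1.02 Å at the reactant end of the path and an N9-H9 distance of 1.47 Å at the transition state. For its new bond to carbon the calculation has a C3-H9 distance of 1.11 Å at the product end of the path and a C3-H9 distance of 1.28 Å at the transition state. The forecast of 1.40 Å for C3-H9 came out 0.12 Å too long. The nitrogen-nitrogen bond is the next question, and the optimised path has an N8-N6 distance of 1.41 Å at the product end of the path and an N8-N6 distance of 1.83 Å at the transition state. On that distance, the forecast of 1.95 Å for N8-N6 came out 0.12 Å too long, which counts as a hit. The bond that N6 leaves appears with a C4-N6 distance of 1.46 Å at the reactant end of the path and a C4-N6 distance of 1.54 Å at the transition state.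

Bond orders carry the same question further; by bond order is meant the Wiberg bond order in the IAO basis, by charge the IAO charge, at B3LYP-D3(BJ)/def2-SVP. The bond order of C3-H9 at the transition state, 0.57, and that of N8-N6, 0.59, are about the same. The bond order of N9-H9 at the transition state, 0.35, is smaller than that of C4-N6, 0.83. The two bonds that change order stand at a C4-N9 bond order of 1.17 at the transition state and a C3-N8 bond order of 1.20. Atom by atom, N6 carries -0.56 e on N6 at the reactant end of the path and -0.31 e on N6 at the transition state. At the other end of the imine, C3 carries -0.12 e on C3 at the reactant end of the path and -0.37 e on C3 at the transition state.

How far has each bond come? C3-H9 has covered 60% of the way to its product bond order, N8-N6 has covered 58% of the way to its product bond order and N9-H9 has covered 62% of the way to its product bond order. C4-N6 has covered 16% of the way to its product bond order. On average the four forming and breaking bonds stand at 49% of their change in bond order. The blind forecast that the transition state would be central holds: the saddle point is central. The path has a single stage. Along the path N9-H9 changes before C4-N6, and along the path C3-H9 changes before C4-N6.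

The energies remain. Barriers are counted from the minimum at the reactant end of the path; unless something else is named they are given in electronic energy, in the gas phase, at ωB97M-V/def2-TZVP//B3LYP-D3(BJ)/def2-SVP. The two ends of the path are separated by a reaction energy of 4.5 kcal/mol in electronic energy between the minima at the two ends of the path at ωB97M-V/def2-TZVP//B3LYP-D3(BJ)/def2-SVP in the gas phase. At this level the two ends lie further apart in energy than the forecaster expected. The calculation assigns this step a barrier in electronic energy above the minimum at the reactant end of the path at ωB97M-V/def2-TZVP//B3LYP-D3(BJ)/def2-SVP in the gas phase that comes to 85.0 kcal/mol. The blind forecast of 47.0 kcal/mol for the barrier in electronic energy above the minimum at the reactant end of the path at ωB97M-V/def2-TZVP//B3LYP-D3(BJ)/def2-SVP in the gas phase came out 38.0 kcal/mol too low.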